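The bonds to keep in view stand in this reaction: `FC(F)[CH2:6][OH:4].C[C:1](CC1OCCO1)=[O:8]>>FC(F)[CH:6]=[O:4].C[C@H:1](CC1OCCO1)[OH:8]`. H6-C1 and H4-O8 form; H6-C6 and O4-H4 break. H6 leaves the carbon C6 of the alcohol and ends on the carbonyl carbon C1 of the ketone. H4 leaves the oxygen O4 and ends on the oxygen O8. C6-O4 rises to a double bond, and C1-O8 drops to a single bond. C6 carries the difluoromethyl group on both sides of the arrow; C1 carries a methyl group and a methylene group that leads on to a ring.

That ring has five atoms, two of them oxygens, and it is drawn alike on both sides. The alcohol ends as the aldehyde `O=CC(F)F`, and the ketone ends as the alcohol `C[C@@H](O)CC1OCCO1`.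

As drawn, from left to right, this step is an uncatalysed transfer of two hydrogens from an alcohol to a carbonyl group.

All of this can be read off the drawing. What the drawing leaves open is the saddle point between the two sides. How high does it stand, counted from where, and with which level of theory?

Unless something else is named, barriers are counted from the separated molecules and given in electronic energy, in the gas phase, at ωB97M-V/def2-TZVP//B3LYP-D3(BJ)/def2-SVP. For this transfer the calculation gives a 33.3 kcal/mol barrier at ωB97M-V/def2-TZVP//B3LYP-D3(BJ)/def2-SVP in the gas phase, in electronic energy, above the separated molecules.

From where else can the count begin? The two molecules can also lie together as a complex, and that complex is the minimum at the reactant end of the path. With the zero placed there, the same saddle point carries a 42.3 kcal/mol barrier at ωB97M-V/def2-TZVP//B3LYP-D3(BJ)/def2-SVP in the gas phase, in electronic energy, above the complex of the two partners. How far apart do the two zeros lie? Counted from the complex of the two partners the barrier in electronic energy at B3LYP-D3(BJ)/def2-SVP in the gas phase is 13.6 kcal/mol higher than counted from the separated molecules. The depth of the complex is no sharp number here: in a double-zeta basis close partners borrow each other's basis functions, and that lowers both the complex and the transition state by a few kcal/mol against the separated molecules.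

Now the level of theory. The structures stay as they are, and only the method behind the energy changes. Set side by side, the barrier in electronic energy above the separated molecules in the gas phase, always with the saddle point and the minima on both sides as optimised at B3LYP-D3(BJ)/def2-SVP, comes to 22.5 kcal/mol at B3LYP-D3(BJ)/def2-SVP, 33.0 kcal/mol at B3LYP/6-31G(d), 27.5 kcal/mol at PBE0-D3(BJ)/def2-TZVP, 32.8 kcal/mol at ωB97X-D/def2-TZVP and 33.3 kcal/mol at ωB97M-V/def2-TZVP.

Each of these can be held against the level at which the structures were optimised. Taken one at a time, from B3LYP-D3(BJ)/def2-SVP to B3LYP/6-31G(d)//B3LYP-D3(BJ)/def2-SVP the barrier, counted from the separated molecules, rises by 10.5 kcal/mol; both barriers are in electronic energy in the gas phase. Next, from B3LYP-D3(BJ)/def2-SVP to PBE0-D3(BJ)/def2-TZVP//B3LYP-D3(BJ)/def2-SVP the barrier, counted from the separated molecules, rises by 5.0 kcal/mol; both barriers are in electronic energy in the gas phase. Then, from B3LYP-D3(BJ)/def2-SVP to ωB97X-D/def2-TZVP//B3LYP-D3(BJ)/def2-SVP the barrier, counted from the separated molecules, rises by 10.3 kcal/mol; both barriers are in electronic energy in the gas phase.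

Where does the step lead? Past the saddle point lie the aldehyde and the new alcohol, at the other end of the path. The step has a 12.6 kcal/mol reaction energy at B3LYP-D3(BJ)/def2-SVP in the gas phase, in electronic energy, between the minima at the two ends of the path. The calculation gives a 12.4 kcal/mol reaction energy at ωB97M-V/def2-TZVP//B3LYP-D3(BJ)/def2-SVP in the gas phase, in electronic energy, between the minima at the two ends of the path.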